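Look at what sits on the reacting atoms in this reaction: `CCc1cccc([C:3]#[N+:1][S-:9])c1.Br[C:5]#[CH:6]>>CCc1cccc(-[c:3]2[n:1][s:9][c:5](Br)[cH:6]2)c1`. The step drawn here, read from left to right, is a 1,3-dipolar cycloaddition of a nitrile sulfide to an alkyne.

What hangs on the nitrile sulfide `CCc1cccc([C:3]#[N+:1][S-:9])c1`? You find a benzene ring on C3, and that ring carries an ethyl group meta to C3. A triple bond joins C3 to N1. N1 bears the formal positive charge. S9, bonded to N1, bears the formal negative charge and no further group. You can read this molecule as an open chain of three atoms, C3, N1 and S9, with the aryl group on the carbon end and nothing beyond the sulfur end.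

And the alkyne `[CH:6]#[C:5]Br`? It has two carbons, joined by a triple bond. C5 carries the bromine, and C6 carries the hydrogen.

Which atoms meet? The labels tell you that two bonds form. C3-C6 joins the carbon with the aryl group to the alkyne carbon with the hydrogen. S9-C5 joins the sulfur to the alkyne carbon with the bromine. What becomes of the two triple bonds? C3-N1 and C6-C5 are drawn as triple bonds on the left and as ring bonds on the right. The bond between N1 and S9 stands on both sides.

What is new in the product `CCc1cccc(-[c:3]2[cH:6][c:5](Br)[s:9][n:1]2)c1`? You now have a five-membered ring of C3, N1, S9, C5 and C6, drawn with no formal charges. C3 bears the aryl group as a ring substituent, C5 bears the bromine and is bonded to S9, and C6 bears the hydrogen.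

Geometries from B3LYP-D3(BJ)/def2-SVP; on them electronic energies in the gas phase, barriers from the separated molecules. This step's barrier is 8.0 kcal/mol at B3LYP-D3(BJ)/def2-SVP and 11.9 kcal/mol at ωB97M-V/def2-TZVP: it moves by +3.9 kcal/mol. Eight of ten of the 298 steps of its class computed alike show a move between +3.2 kcal/mol and +5.3 kcal/mol, with a median of +3.9 kcal/mol: this step lies inside that span. What to allow for on a next step of this class computed alike: 1.4 kcal/mol around the barrier at B3LYP-D3(BJ)/def2-SVP with the class's median added, as in eight of ten or more of these steps. Held against this step: the sum, 11.9 kcal/mol, lies 0.0 kcal/mol from the barrier at ωB97M-V/def2-TZVP, 11.9 kcal/mol: inside the allowance.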